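`C[Se:3]c1ccc(C#N)cc1.FC(F)(F)[C:6](=[O:8])[O:4][OH:5]`

Se3-O5 and H5-O8 have to be made, and O5-H5 and O5-O4 have to be broken: where do these atoms stand in `C[Se:3]c1ccc(C#N)cc1.FC(F)(F)[C:6](=[O:8])[O:4][OH:5]>>C[Se@@:3](c1ccc(C#N)cc1)=[O:5].FC(F)(F)[C:6]([OH:8])=[O:4]`?

As drawn, from left to right, this step is an oxidation of a selenide to the selenoxide by a peracid.

What does the selenide bring to Se3? In `C[Se:3]c1ccc(C#N)cc1`, Se3 has two neighbours, both carbon atoms: one belongs to a methyl group, the other to a benzene ring. That ring carries a cyano group at the para position. Se3 has no bond to oxygen on this side.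

What does the peracid bring? In `FC(F)(F)[C:6](=[O:8])[O:4][OH:5]`, C6 carries a trifluoromethyl group, O8 by a double bond and O4 by a single bond. O4 is joined to O5, and O5 bears H5. The chain C6, O4, O5, H5 is the peroxy acid group.

What stands on the product side? One molecule is the selenoxide `C[Se@@:3](c1ccc(C#N)cc1)=[O:5]`. O5 is now the third neighbour of Se3, and the new bond is drawn double. The selenium centre is drawn with a defined configuration. The other molecule is `FC(F)(F)[C:6]([OH:8])=[O:4]`, trifluoroacetic acid.

Where has each atom gone? O5 passes from O4 to Se3 and keeps no hydrogen. H5 passes from O5 to O8.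

What becomes of the two oxygens on C6? C6-O8 drops to a single bond, and O8 is the hydroxyl oxygen of the acid. O4-C6 rises to a double bond, and O4 has C6 as its one neighbour.

By reaction energy is meant the difference between the separate, relaxed molecules of the two sides; the two levels differ in how the energy is computed, not in the structures: the geometries are those of B3LYP-D3(BJ)/def2-SVP; the energies are electronic, in the gas phase. For this step the calculation gives a reaction energy of -25.4 kcal/mol at B3LYP/def2-SVP and of -26.4 kcal/mol at B3LYP-D3(BJ)/def2-SVP; the shift is -1.0 kcal/mol. For this class (47 counted steps), the median shift is -1.1 kcal/mol, with eight of ten between -1.8 kcal/mol and -0.9 kcal/mol; this step, one of those counted, lies inside that span. For a further step in this class, the class's rule gives that step's reaction energy at B3LYP-D3(BJ)/def2-SVP as the one at B3LYP/def2-SVP less 1.1 kcal/mol, give or take 0.7 kcal/mol, as far as that span reaches from the median; that margin is on the change of level alone; in this class the margin exceeds half of the median shift (0.7 kcal/mol against 1.1 kcal/mol): eight of ten counted steps shift the same way, by anything from -1.8 kcal/mol to -0.9 kcal/mol, so the rule gives the direction rather than the size. Applied to this step, the rule turns -25.4 kcal/mol into -26.5 kcal/mol (less 1.1 kcal/mol); at B3LYP-D3(BJ)/def2-SVP the calculation gives -26.4 kcal/mol; the difference, 0.1 kcal/mol, is inside the margin; the rule aside, 1.0 kcal/mol separates the value at B3LYP/def2-SVP from the value at B3LYP-D3(BJ)/def2-SVP.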